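`C=N/[CH:3]=[C:2](\[NH2:4])[CH3:1]`

C2 carries a methyl group, C1, and an amino group, N4; its neighbour C3 carries one hydrogen and the nitrogen of a methylene imine, and C2 and C3 share a double bond. Here is the step to keep in mind: `C=N/[CH:3]=[C:2](\[NH2:4])[CH3:1]>>C=N[CH:3]([C-:2]=[NH2+:4])[CH3:1]`. Steps of two public data sets, computed anew, with the same pattern of forming, breaking and order-changing bonds between the same elements make up its class.

Bookkeeping, for my own later use. The reactant is a neutral open chain, with four labelled atoms and four bonds that change. Going by the drawn lines, one bond forms, one breaks and two change order. C2 sits in three of those four bonds; C1-C3 is the one that leaves it out.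

The group that travels is the methyl group. C1-C2 breaks and C1-C3 forms, so C1 passes to the neighbouring carbon and keeps its three hydrogens. C2-C3 drops to a single bond, and C2-N4 rises to a double bond. No hydrogen changes place anywhere in the step. The methylene carbon and the imine nitrogen are spectators as drawn: their double bond stays, and that nitrogen stays on C3.

At the saddle point, three of the four labelled atoms form a ring, C1, C2 and C3, and a bond that changes, C2-N4, lies outside it.

New in the product: C3 now bears four groups, namely its hydrogen, the imine nitrogen, the methyl group and C2. C2 bears a formal negative charge and has just two neighbours, C3 and N4. N4 bears a formal positive charge and still has its two hydrogens.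

On geometries from B3LYP-D3(BJ)/def2-SVP throughout: electronic energies in the gas phase, with barriers from the minimum at the reactant end of the path. Between B3LYP/def2-SVP and B3LYP-D3(BJ)/def2-SVP this step's barrier moves by -0.6 kcal/mol: from 86.7 kcal/mol to 86.1 kcal/mol. Among the 116 steps of its class computed alike the median move is -0.1 kcal/mol; between -0.6 kcal/mol and +0.3 kcal/mol lie eight of ten: this step lies at the lower edge of that span. The class's median move, -0.1 kcal/mol, is small: what counts on a next step of this class computed alike is the allowance: the barrier at B3LYP/def2-SVP with the median added came within 0.5 kcal/mol of the barrier at B3LYP-D3(BJ)/def2-SVP in eight of ten or more of these steps. For this step the sum is 86.6 kcal/mol and the barrier at B3LYP-D3(BJ)/def2-SVP 86.1 kcal/mol: 0.5 kcal/mol apart, within the allowance; taken as it is, the barrier at B3LYP/def2-SVP misses that at B3LYP-D3(BJ)/def2-SVP by 0.6 kcal/mol; this step is one of the 116 steps counted.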